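Groups at the reacting atoms, straight off the drawing of `CC(C)(C)C[S:5][O:1][CH2:6][C:8]#[CH:3]>>CC(C)(C)C[S@:5]([CH:3]=[C:8]=[CH2:6])=[O:1]`: S5 carries a neopentyl group, C6 two hydrogens, C3 one hydrogen, and C8 none. As drawn, from left to right, this step is a [2,3]-sigmatropic rearrangement of a propargylic sulfenate to an allenyl sulfoxide.

Reactant, for my notes: one neutral open-chain molecule, with no ring as drawn. S5 has two single bonds, one to the methylene carbon of the neopentyl group and one to O1. O1 links S5 to C6, also by a single bond. C6 is a methylene carbon whose other neighbour is C8, and C8 is triple-bonded to the terminal carbon C3. The neopentyl group stands outside the five reacting atoms and is the same group on both sides of the arrow.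

Now the bond changes, all of them among S5, O1, C6, C8 and C3. One bond forms and one breaks, and three change order. C3-S5 forms, joining sulfur to the terminal alkyne carbon. C6-O1 breaks, leaving C6 with no bond to oxygen. C8-C6 rises to a double bond. O1-S5 rises to a double bond. C3-C8 is a triple bond in the reactant and a double bond in the product. At the saddle point the reacting atoms form a ring of five atoms.

The product `[CH2:6]=[C:8]=[CH:3][S@:5](=[O:1])CC(C)(C)C` has two new features: an allene chain running through C3, C8 and C6, ending in a methylene at C6, and a sulfoxide at S5. C3 bears one hydrogen and the sulfur. S5 bears O1, C3 and the neopentyl group, and it is drawn with a defined configuration.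

Counted from the reactant at its lowest located minimum; in this class one molecule passes through the saddle point; all at B3LYP-D3(BJ)/def2-SVP in the gas phase, the geometries and harmonic frequencies too. Added here is the change in zero-point energy, the energy that a molecule's vibrations keep even at absolute zero. This reaction's barrier: 22.5 kcal/mol in electronic energy, 21.0 kcal/mol with zero-point energy; the correction is -1.5 kcal/mol. Over 66 counted reactions of the class: a median of -1.5 kcal/mol, -1.8 kcal/mol to -1.3 kcal/mol for four in five. For a further reaction of the class: its electronic barrier less 1.5 kcal/mol, margin 0.3 kcal/mol: enough in at least four of five counted reactions. For this reaction the median correction gives 21.0 kcal/mol, the computed barrier 21.0 kcal/mol: a gap of 0.0 kcal/mol, inside the margin.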